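How much does the group on the benzene ring change the barrier when ethene adds across the carbon-nitrogen-sulfur chain, and what else changes from one group to the next?

Let us start with the bonds and leave the numbers for later. The ethyl member can serve as our drawing: `CCc1cccc([C:3]#[N+:9][S-:7])c1.[CH2:5]=[CH2:8]>>CCc1cccc([C:3]2=[N:9][S:7][CH2:8][CH2:5]2)c1`. Two new bonds have to be made. C3-C5 forms between the chain carbon and one end of ethene, and S7-C8 forms between the sulfur and the other end of ethene. Nothing breaks outright, but two bonds change as drawn. C5-C8 drops to a single bond, and C3-N9, drawn as a triple bond in the reactant, is drawn as a double bond in the product. In the reactant, `CCc1cccc([C:3]#[N+:9][S-:7])c1`, N9 carries a formal plus charge and S7 a formal minus charge. In the product, `CCc1cccc([C:3]2=[N:9][S:7][CH2:8][CH2:5]2)c1`, neither atom carries a formal charge.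

Now look at what the new bonds build. The product holds a new five-membered ring, attached to the benzene ring. Going round that new ring, you meet C3, N9, S7, C8 and C5. Ethene is symmetric as drawn, so only the labels tell its two ends apart.

All of this is shared by the four members, and the labels stay as they are throughout. What differs is one group on the benzene ring. The four reactants are `CCc1cccc([C:3]#[N+:9][S-:7])c1` with its ethyl group, `O=C(c1cccc([C:3]#[N+:9][S-:7])c1)C(F)(F)F` with its trifluoroacetyl group, `Cc1cccc([C:3]#[N+:9][S-:7])c1` with its methyl group and `CC(=O)c1cccc([C:3]#[N+:9][S-:7])c1` with its acetyl group. Read the drawings with care and you find the group in the same place each time: on a ring carbon with one ring carbon between it and the ring carbon that holds C3. The varied group is therefore outside the reacting atoms, and it is attached to none of C3, N9, S7, C5 and C8.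

As drawn, the four fall into two pairs. In the ethyl and methyl members, the benzene ring is joined to a saturated carbon, and the group holds only carbon and hydrogen. In the trifluoroacetyl and acetyl members, the benzene ring is joined to a carbonyl carbon. Those two differ at the far side of the carbonyl group, where one has a trifluoromethyl group and the other a methyl group.

That leaves several open questions, and we will take them one at a time. How high is the barrier for each member? What does the reaction energy do from member to member? How far have the bonds come at the transition state, and how evenly?

Before any energy, we need one convention: what follows is electronic energy at ωB97M-V/def2-TZVP on geometries from B3LYP-D3(BJ)/def2-SVP in the gas phase wherever nothing else is named, with each barrier counted from the separated molecules. Take one member from each pair to begin with. In the calculation, the barrier in electronic energy above the separated molecules at ωB97M-V/def2-TZVP//B3LYP-D3(BJ)/def2-SVP in the gas phase for the trifluoroacetyl member, 6.9 kcal/mol, is lower than that for the ethyl member, 8.3 kcal/mol. Now take the remaining two, again one from each pair. Here the calculation has it that the barrier in electronic energy above the separated molecules at ωB97M-V/def2-TZVP//B3LYP-D3(BJ)/def2-SVP in the gas phase for the methyl member, 8.3 kcal/mol, and that for the acetyl member, 7.7 kcal/mol, are about the same. Over the four members, that leaves a range of 1.4 kcal/mol between the lowest and the highest value of the barrier in electronic energy above the separated molecules at ωB97M-V/def2-TZVP//B3LYP-D3(BJ)/def2-SVP in the gas phase in the series.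

The next quantity is the energy of the whole step, from the two starting molecules to the ring. Does the reaction energy change from member to member along with the barrier? As computed, in rising order of the reaction energy in electronic energy between the separate, relaxed molecules of the two sides at ωB97M-V/def2-TZVP//B3LYP-D3(BJ)/def2-SVP in the gas phase: the trifluoroacetyl member, -55.8 kcal/mol; the acetyl member, -54.3 kcal/mol; the ethyl member, -52.6 kcal/mol, and the methyl member, -52.6 kcal/mol, about the same.

Now we turn from the two ends of the step to the point between them. To speak of how far a bond has changed, we need a measure, and here the bond orders are of Wiberg's kind, in the IAO basis, at B3LYP-D3(BJ)/def2-SVP. With that in hand, how far along is the transition state? In the calculation, the transition state is early in all four members.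

Let us put figures on that, pair by pair. For the two members with a saturated carbon on the ring, the two forming bonds have made 27% of their change in bond order on average at the transition state of the ethyl member, and the two forming bonds have made 27% of their change in bond order on average at the transition state of the methyl member. For the two with a carbonyl carbon on the ring, the two forming bonds have made 26% of their change in bond order on average at the transition state of the trifluoroacetyl member, and the two forming bonds have made 26% of their change in bond order on average at the transition state of the acetyl member.

Each new bond can also be read alone, so take one member from each pair again. In one of them, C3-C5 has made 28% of its change in bond order at the transition state of the ethyl member, and S7-C8 has made 26% of its change in bond order. In the other, C3-C5 has made 27% of its change in bond order at the transition state of the trifluoroacetyl member, and S7-C8 has made 25% of its change in bond order.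

What does the sulfur end look like as a distance? The optimised structures have S7-C8 at 2.75 Å at the transition state of the ethyl member, beside S7-C8 at 2.77 Å at the transition state of the trifluoroacetyl member. The other two have S7-C8 at 2.75 Å at the transition state of the methyl member and S7-C8 at 2.76 Å at the transition state of the acetyl member.

One question remains: how evenly do the two new bonds change? The calculation finds a synchronicity of 0.97 at the transition state of the ethyl member, and a synchronicity of 0.97 at the transition state of the trifluoroacetyl member. Beside these stand a synchronicity of 0.97 at the transition state of the methyl member, and a synchronicity of 0.97 at the transition state of the acetyl member.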